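`C[C@:7]12[CH:3]=[CH:6][C@H:11]([O:4][C:8]1=O)[C:10](CO)=[CH:9]2`

Start with what sits on the reacting atoms. C7 is a quaternary carbon: it carries a methyl group, the carbonyl carbon C8 and two alkene carbons, C3 and C9. C11 carries one hydrogen and the ring oxygen O4, and its neighbours are the alkene carbons C6 and C10. C10 bears the hydroxymethyl group. O4 and C8 form the lactone bridge, with the carbonyl oxygen on C8.

The reaction as drawn is `C[C@:7]12[CH:3]=[CH:6][C@H:11]([O:4][C:8]1=O)[C:10](CO)=[CH:9]2>>C[c:7]1[cH:3][cH:6][cH:11][c:10](CO)[cH:9]1.O=[C:8]=[O:4]`. As drawn, from left to right, this step is a retro-Diels-Alder loss of carbon dioxide from the bicyclic adduct of a 2-pyrone and an alkyne. C7-C8 and C11-O4 break. O4 and C8 leave with the carbonyl oxygen as carbon dioxide, and the ring carbons C3, C6, C7, C9, C10 and C11 end up in a benzene ring.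

From the structures one would expect a single elementary step, with both bridge bonds going through one transition state and no intermediate. The forecaster reasoned that the new ring pi system would form as the two sigma bonds dissolve. The forecaster reasoned that gaining a benzene ring and releasing carbon dioxide should give a large driving force, and it concluded that the transition state would be early and look like the reactant. The forecaster expected the two bonds to differ: stretching C7-C8 should build up tertiary, allylic character at C7, while oxygen should hold on to C11 more tightly. C7-C8 should therefore change before C11-O4, on a path that would be asynchronous but run in one stage. The forecaster thought that the new benzene ring and the extra substitution at C7 would keep the barrier fairly easy.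

For the calculation, what follows is electronic energy at B3LYP-D3(BJ)/def2-SVP in the gas phase wherever nothing else is named, with each barrier counted from the minimum at the reactant end of the path. By bond order is meant the Wiberg bond order in the IAO basis, by charge the IAO charge.

Look at C7-C8 and C11-O4: 4% into the stretch of the path in which the bonds change, the electronic energy at B3LYP-D3(BJ)/def2-SVP in the gas phase stands at 4.6 kcal/mol above the minimum at the reactant end of the path; C7-C8 is 1.59 Å long (bond order 0.85), C11-O4 is 1.60 Å long (0.80).

Where does the transition state lie? The transition state comes at 34% of the stretch of the path in which the bonds change. On its position, the blind forecast that the transition state would be early holds: judged by how far the bond changes have come at the transition state, 39% on average (under 40% early, over 60% late), the transition state is early; the per cent of the stretch says where it lies on the way, which is another measure.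

Do C7-C8 and C11-O4 change together or one after the other? The blind forecast that C7-C8 would change before C11-O4 along the path has the numbers leaning against it: they put C11-O4 ahead, though not by enough on every measure for a firm call. C11-O4 is further along than C7-C8 at the transition state. C7-C8 reaches half of its change at 49% of the stretch of the path in which the bonds change; C11-O4 reaches half of its change at 35% of that stretch.

How high is the barrier? The calculation puts it at a 19.6 kcal/mol barrier in electronic energy above the minimum at the reactant end of the path at ωB97M-V/def2-TZVP//B3LYP-D3(BJ)/def2-SVP in the gas phase. The path has a 14.5 kcal/mol barrier in electronic energy above the minimum at the reactant end of the path at B3LYP-D3(BJ)/def2-SVP in the gas phase. The blind forecast of 26.0 kcal/mol for the barrier in electronic energy above the minimum at the reactant end of the path at B3LYP-D3(BJ)/def2-SVP in the gas phase lies 11.5 kcal/mol over the calculated value.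

The energy profile: the blind forecast that the path would run in one stage holds: the path has a single stage.

Back to C7-C8 and C11-O4: 75% into the stretch of the path in which the bonds change, the electronic energy at B3LYP-D3(BJ)/def2-SVP in the gas phase stands at 9.0 kcal/mol below the minimum at the reactant end of the path; C7-C8 is 2.17 Å long (bond order 0.18), C11-O4 is 2.22 Å long (0.07). The point at 75% of that stretch is not the path's end: its energy stands 45.2 kcal/mol above the minimum at the product end of the path. The step shows a reaction energy of -54.2 kcal/mol in electronic energy between the minima at the two ends of the path at B3LYP-D3(BJ)/def2-SVP in the gas phase.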